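Look at the two reactants in front of you, `[CH2:9]=[CH:2][CH2:5][N:8](C)[C:3](=[CH2:4])CCC` for the propyl member and `[CH2:9]=[CH:2][CH2:5][N:8](C)[C:3](=[CH2:4])c1ccccn1` for the 2-pyridyl member. In both, N8 carries a methyl group and an allyl chain running through C5 and C2 to C9. N8 is also bonded to C3, and C3 holds C4 as a methylene end. What has to happen? C4-C9 forms and N8-C5 breaks. The reacting atoms form a ring of six atoms, and the transition state is a boat in both members. Where does the change sit? It sits on C3, an atom of that ring, where C3-N8 rises to a double bond and C4-C3 drops to a single bond; elsewhere in the ring, C5-C2 rises to a double bond and C2-C9 drops to a single bond.

What would you expect from the structures alone? The forecaster reasoned that a group on C3 would act mainly through electronic effects. The forecaster expected a propyl group to offer weak stabilization to the fragment from N8 through C3 to C4. The forecaster reasoned that a 2-pyridyl ring could take up spin or charge from C3 by conjugation (a premise that holds so far as the transition state has diyl character, but is wrong for an aza-allyl fragment, whose spin or charge sits on its ends), and that the ring would also stabilize the developing double bond at C3. In the reactant that ring should sit partly twisted out of conjugation, and the flatter transition state should give it more stabilization. The forecaster expected the 2-pyridyl member to have the lower barrier, and it guessed a size for the gap.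

Now to the calculation: barriers are counted from the reactant at its lowest located minimum; unless something else is named they are given in electronic energy, in the gas phase, at ωB97M-V/def2-TZVP//B3LYP-D3(BJ)/def2-SVP. On the direction, the blind forecast that the 2-pyridyl member would have the lower barrier holds: the barrier in electronic energy above the reactant at its lowest located minimum at ωB97M-V/def2-TZVP//B3LYP-D3(BJ)/def2-SVP in the gas phase for the 2-pyridyl member, 42.2 kcal/mol, is lower than that for the propyl member, 43.8 kcal/mol. The blind forecast of 2.0 kcal/mol for the gap by which the 2-pyridyl member would lie below the other, both barriers taken in electronic energy above the reactant at its lowest located minimum at ωB97M-V/def2-TZVP//B3LYP-D3(BJ)/def2-SVP in the gas phase, came out 0.4 kcal/mol too large, which counts as a hit. Side by side, the barrier in electronic energy above the reactant at its lowest located minimum at ωB97M-V/def2-TZVP//B3LYP-D3(BJ)/def2-SVP in the gas phase of the propyl member lies 1.6 kcal/mol above that of the 2-pyridyl member.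

Now open up each transition state. Bond orders are Wiberg bond orders in the IAO basis, at B3LYP-D3(BJ)/def2-SVP. C3 is bonded to both C4 and N8. Which bond do you ask about next? Take C4-C9. C4-C9 at the transition state of the 2-pyridyl member, 2.08 Å, is shorter than that bond at the transition state of the propyl member, 2.16 Å, and the share of its change in bond order that C4-C9 has made at the transition state of the propyl member, 43%, is smaller than that at the transition state of the 2-pyridyl member, 49%. And the other bond, N8-C5? The two members are about the same in the N8-C5 distance and the share of its change in bond order that N8-C5 has made, all at the transition state. At the transition state of the 2-pyridyl member, N8-C5 and C4-C9 are about equally far along. The transition state is central in both members. Where does the step end? The reaction energy in electronic energy between the separate, relaxed molecules of the two sides at ωB97M-V/def2-TZVP//B3LYP-D3(BJ)/def2-SVP in the gas phase for the 2-pyridyl member, -6.6 kcal/mol, and that for the propyl member, -6.8 kcal/mol, are about the same.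

Does the C4-C9 distance at the transition state go along with the barrier?

In this pair the lower barrier in electronic energy above the reactant at its lowest located minimum at ωB97M-V/def2-TZVP//B3LYP-D3(BJ)/def2-SVP in the gas phase goes with the shorter C4-C9 distance at the transition state.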